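Look with me at the groups on and beside the reacting atoms of this step: `COC(=O)O[C@@H]1C[C@H:5]2[CH:3]=[CH:7][C@:2]1(C(=O)OC)[C:1](=O)[O:9]2>>COC(=O)O[C@@H]1C[CH:5]=[CH:3][CH:7]=[C:2]1C(=O)OC.O=[C:1]=[O:9]`. As drawn, from left to right, this step is a retro-Diels-Alder loss of carbon dioxide from the bicyclic adduct of a 2-pyrone and an alkene. What sits on C2 in the reactant? C2 carries a methyl ester group, and its ring neighbours are C1, C7 and a carbon bearing a methyl carbonate group. And on C5? It carries one hydrogen, and its neighbours are O9, C3 and a methylene carbon. C1 is a carbonyl carbon, bonded to C2 and O9, with a carbonyl oxygen of its own. C3 and C7 each carry one hydrogen and are joined by a double bond. You can take C2 and C5 as the two bridgeheads, linked by three bridges: C7 with C3, C1 with O9, and the two carbons of the carbonate-bearing side.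

What stands on the product side? One molecule, `COC(=O)O[C@@H]1C[CH:5]=[CH:3][CH:7]=[C:2]1C(=O)OC`, is a six-membered carbon ring with two double bonds. The other, `O=[C:1]=[O:9]`, is carbon dioxide, made up of C1, O9 and the carbonyl oxygen of C1. Which bonds are gone? Two bonds break: C2-C1 and C5-O9. And what is new? C2-C7 rises to a double bond, and C3-C5 rises to a double bond. C7-C3 drops to a single bond. O9-C1 rises to a double bond. The stereocentres drawn at C2 and C5 are gone on the product side. Reaction energies are differences between the separate, relaxed molecules of the two sides; the energies are electronic, in the gas phase; one set of geometries, optimised at B3LYP-D3(BJ)/def2-SVP, serves both levels. This step's reaction energy reads -11.2 kcal/mol at M06-2X/def2-TZVP and -9.4 kcal/mol at ωB97M-V/def2-TZVP: the reaction energy shifts by +1.8 kcal/mol. Among the 384 steps counted for this class, the median shift is +1.8 kcal/mol and eight of ten fall between +1.4 kcal/mol and +2.4 kcal/mol; among those counted, this step lies inside that span. For a further step of this class, its reaction energy at M06-2X/def2-TZVP plus 1.8 kcal/mol stands for the one at ωB97M-V/def2-TZVP, give or take 0.6 kcal/mol, that span's farthest reach from its median; the margin tells how well the one level can stand in for the other in this class, not how accurate either is. Worked on this step, -11.2 kcal/mol plus 1.8 kcal/mol makes -9.4 kcal/mol: the value at ωB97M-V/def2-TZVP, to the tenth.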